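Let us begin with what is drawn on the board: `[C@H]1(c2c(ccc(-c3cc(N)ccc3)c2)OC(=C1C(=O)OCC#C)N)CC(OC[C:8]#[CH:6])=O.[N:3](Cc1ccc(F)cc1)=[N+:5]=[N-:2]>>c1cc(ccc1F)C[n:3]1[c:8](COC(=O)C[C@@H]2c3cc(-c4cc(N)ccc4)ccc3OC(N)=C2C(=O)OCC#C)[cH:6][n:2][n:5]1`. The substrate on the left carries two terminal alkynes, each tied through a methylene to an ester group, and the labels mark the one that reacts. In that alkyne, C6 bears the terminal hydrogen and C8 bears the methylene. In the fluorobenzyl azide, N3 bears the benzylic carbon, N5 is the central nitrogen and N2 is the terminal one. Between the two sides, C6-N2 forms and C8-N3 forms. The product has a new five-membered ring with three nitrogens in a row.

The reaction is a cycloaddition of an azide to a terminal alkyne that gives the 1,5-triazole.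

Now we put up a forecast. The forecaster saw the structures, the bonds that change, the method and what was asked, but no number. The forecaster reasoned that the alkyne should be essentially unactivated, with only a weak inductive pull from an ester oxygen one methylene away. The forecaster assumed that the fluorobenzyl group should have little electronic influence on the azide. The barrier should then resemble that of a simple alkyl azide and a simple alkyne, set by the cost of bending both partners. The forecaster expected contacts between the two partners to stabilise the reactant side, and it reasoned that some of them should be lost at the more constrained transition state. Placing the two substituents next to each other should add a small penalty. The forecaster reasoned that C6-N2 should face no resistance at the terminal end and should be the shorter bond at the saddle point. C8-N3 was thought to suffer from the groups on both partners and from a lower reactivity of the substituted azide nitrogen, so it should be the longer.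

Now we turn to the calculation. The source of energies and structures is OrbMol v2, which is a neural network potential. The potential imitates ωB97M-V with def2-TZVPD. Energies and geometries both include a correction from a small network trained on similar steps at the potential's target DFT level. For what comes next, barriers count from the complex of the two partners, as gas-phase electronic energy.

How high is this step? We write down a 21.2 kcal/mol barrier. The blind forecast of 23.5 kcal/mol for the barrier ended up 2.3 kcal/mol too high. For the step as a whole, the board gets an energy change of -72.5 kcal/mol between the two end minima. Only one starting arrangement and conformer of the partners was followed.

Now we look at the bonds themselves. Here GFN2-xTB provided both the charges and the Wiberg bond orders. On the alkyne and the azide we read a bond order of 2.58 for C6-C8 in the transition state, a bond order of 1.49 for N3-N5 and a bond order of 2.04 for N5-N2. Between the partners, the substrate has given up electron density at the saddle point, and the fluorobenzyl azide has taken up electron density at the transition state. For the new bonds we note a bond order of 0.29 for C6-N2 at the saddle point and a bond order of 0.24 for C8-N3. In the product we have a C6-N2 separation of 1.36 Å at the end of the path and a C8-N3 distance of 1.35 Å at the path's end.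

Now for the saddle point. The computed structure has C6-N2 of length 2.10 Å at the saddle. The guess of 2.03 Å for C6-N2 ended up 0.07 Å too short. On the substituted side, we find a C8-N3 length of 2.17 Å at the transition state. The forecast of 2.25 Å for C8-N3 came out 0.08 Å too long.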